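What do the drawn structures alone tell us? In the reactant `[H]/N=[C:2]([O:5]C)/[C:4](N)=[CH:1]\C` the methoxy oxygen O5 sits on C2, and C2 also carries a doubly bonded nitrogen with one hydrogen. C2 is joined to C4, which bears the amino group. C4 is drawn with a double bond to C1, and C1 holds a methyl group and one hydrogen. In the product `C[O:5][CH:1](C)[C:4](N)=[C:2]=N` the methoxy group stands on C1. C2 is now drawn with double bonds on both sides, one to nitrogen and one to C4.

Which bonds have to change? C1-O5 forms. C2-O5 breaks. C4-C1 drops to a single bond. C2-C4 rises to a double bond. O5 passes from one end of a chain of three carbons to the other, so the reacting atoms C2, C4, C1 and O5 make a ring of four atoms at the transition state.

What would someone say who had only these drawings? The forecaster reasoned that a single event should carry the oxygen across, with no intermediate shoulder on the way. It reasoned that O5 would reach for C1 while its link to C2 lengthened, so that neither change would run distinctly in front of the other. The forecaster judged the step to be uphill, and it inferred that the transition state would lie close to the product. The forecaster thought the four-centre arrangement costly, and it thought that the amino group on C4 would ease the cost somewhat.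

Now the path itself has to be asked. Two conventions must be fixed for that. On the energies, energies are given in electronic energy at B3LYP-D3(BJ)/def2-SVP in the gas phase, unless something else is named, and a barrier is counted from the minimum at the reactant end of the path. On the electronic measures, the charges are IAO charges and the bond orders are of Wiberg's kind, in the IAO basis.

Where does the top of the path lie, and where does O5 stand between its two carbons there? In the calculation, 50% into the stretch of the path in which the bonds change, the electronic energy at B3LYP-D3(BJ)/def2-SVP in the gas phase stands at 74.4 kcal/mol above the minimum at the reactant end of the path; C1-O5 is 1.89 Å long (bond order 0.48), C2-O5 is 1.75 Å long (0.52). How high is that as a barrier? The path's own top amounts to a 74.4 kcal/mol barrier in electronic energy above the minimum at the reactant end of the path at B3LYP-D3(BJ)/def2-SVP in the gas phase. Does a second level move the number? Single points on the same geometries yield a 75.6 kcal/mol barrier in electronic energy above the minimum at the reactant end of the path at ωB97M-V/def2-TZVP//B3LYP-D3(BJ)/def2-SVP in the gas phase. As for the height, the blind forecast of 40.0 kcal/mol for the barrier in electronic energy above the minimum at the reactant end of the path at B3LYP-D3(BJ)/def2-SVP in the gas phase came out 34.4 kcal/mol too low.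

How does this place on the path count as a position of the transition state? The blind forecast that the transition state would be late does not hold: judged by how far the bond changes have come, the transition state is central.

What remains to be looked at is the product end, where the question is how O5 is held by C1 and what is left of its link to C2. The computed path shows that 98% into the stretch of the path in which the bonds change, the electronic energy at B3LYP-D3(BJ)/def2-SVP in the gas phase stands at 39.2 kcal/mol above the minimum at the reactant end of the path; C1-O5 is 1.45 Å long (bond order 0.91), C2-O5 is 2.20 Å long (0.06).

Does the path between these points contain a second event? On its shape, the blind forecast that the path would run in one stage holds: the path has a single stage.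

One question is left, the sequence of the two oxygen bonds. The forecast that the two bonds would change together along the path is left without a verdict here.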